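In `CC1(C)[C@@H](C#N)[C@@H:1]2[C:5](=O)[O:2][C@H:3]1[CH:6]=[CH:7]2>>O=[C:5]=[O:2].CC1(C)[C@@H](C#N)[CH:1]=[CH:7][CH:6]=[CH:3]1`, C3 bears one hydrogen and is bonded to O2, to the alkene carbon C6 and to a ring carbon that carries two methyl groups. C1 bears one hydrogen and is bonded to the carbonyl carbon C5, to the alkene carbon C7 and to a ring carbon that carries the cyano group and one hydrogen. The carbon with the methyl groups and the carbon with the cyano group are joined to each other, and this pair forms one link between C1 and C3. C6 and C7, each with one hydrogen, are joined by a double bond and form a further link between them, and C5 and O2 form the third. The step takes this one molecule apart into two. C1-C5 breaks and C3-O2 breaks. C5 and O2 leave with the carbonyl oxygen as carbon dioxide, where O2-C5 rises to a double bond. C1-C7 rises to a double bond, C6-C3 rises to a double bond, and C7-C6 drops to a single bond. The other product is a carbon ring of six atoms that holds two double bonds. C1 and C3 each end as alkene carbons with one hydrogen.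

A card (a summary in numbers, counted over reactions of one class) of this reaction's class rests on 30 reactions that we have computed ourselves; each is, as drawn, a retro-Diels-Alder loss of carbon dioxide from the bicyclic adduct of a 2-pyrone and an alkene; all of them start from the adduct of 2-pyrone, methyl 2-pyrone-3-carboxylate or methyl 2-pyrone-5-carboxylate, and an alkene that bears two or three groups on its double bond. The level is ωB97M-V/def2-TZVP//B3LYP-D3(BJ)/def2-SVP in the gas phase, the energies are electronic, and a barrier counts from the minimum at the reactant end of the path. On the card the middle eight tenths of the barriers run from 37.2 kcal/mol to 40.1 kcal/mol, around a median of 38.5 kcal/mol. Estimating each member by the median of all the others gives a mean absolute error of 1.2 kcal/mol, and 93% of the members come out within two kcal/mol. The other members' median gives this reaction 38.4 kcal/mol. This reaction's barrier from the calculation itself is 40.5 kcal/mol. This barrier lies over the upper end of the span in which eight of ten of the card's barriers lie. The estimate missed by 2.1 kcal/mol, too low; that is larger than the card's mean error of 1.2 kcal/mol. At the saddle point, C1-C5 measures 1.77 Å to 1.85 Å in eight of ten of the card's reactions, 1.81 Å by the card's estimate and 1.80 Å in the calculation; C3-O2 measures 2.11 Å to 2.23 Å in eight of ten of the card's reactions, 2.17 Å by the card's estimate and 2.23 Å in the calculation.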